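Student: I can draw this nitrone and this alkyne, but where on the path does the transition state lie, and how high does it stand?

Tutor: Let us read the drawing together, one atom at a time: `C1CC1[N+:7](=[CH2:3])[O-:2].CC(=O)OC[C:1]#[C:4]C>>CC(=O)OC[C:1]1=[C:4](C)[CH2:3][N:7](C2CC2)[O:2]1`. In the left-hand molecule, N7 carries a formal positive charge. It is bonded to O2, which carries a formal negative charge, and it is double-bonded to C3, a methylene end. A three-membered carbon ring is also bonded to N7, right next to the reacting atoms. In the alkyne, C1 and C4 are joined by the triple bond. C4 carries a methyl group. C1 carries a methylene group whose oxygen belongs to the ester group.

The step drawn here, read from left to right, is a 1,3-dipolar cycloaddition of a nitrone to an alkyne.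

Now compare the two sides of the arrow. In the product as drawn, C3 is joined to C4 and O2 is joined to C1, so C3-C4 forms and O2-C1 forms: two new bonds. C3-N7 drops to a single bond, and C4-C1 drops to a double bond. The product as drawn holds a five-membered ring, and the formal charges are gone from the drawing. The three-membered ring, the methyl group and the ester side chain stay as they were. Your two questions, where the transition state lies and how high it stands, are for the path to answer.

We need the terms for the numbers. What follows is electronic energy at B3LYP-D3(BJ)/def2-SVP in the gas phase, with each barrier counted from the complex of the two partners, wherever nothing else is named. Charges are IAO charges and bond orders are Wiberg bond orders in the IAO basis. The path has a single stage.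

Keep your eye on C3-C4 and O2-C1 along the path: once 24% of the stretch of the path in which the bonds change lies behind, the electronic energy at B3LYP-D3(BJ)/def2-SVP in the gas phase has come to 13.4 kcal/mol above the complex of the two partners; C3-C4 measures 2.38 Å (bond order 0.17), O2-C1 measures 2.30 Å (0.14).

Where does the transition state lie? 41% of the stretch of the path in which the bonds change lies before the transition state. How far have the bond changes come there? Judged by how far the bond changes have come at the transition state, 33% on average (under 40% early, over 60% late), the transition state is early; the per cent of the stretch says where it lies on the way, which is another measure. How high does it stand? The calculation gives a 16.3 kcal/mol barrier above the complex of the two partners, in electronic energy at B3LYP-D3(BJ)/def2-SVP in the gas phase. Beside it stands a 19.3 kcal/mol barrier above the complex of the two partners, in electronic energy at ωB97M-V/def2-TZVP//B3LYP-D3(BJ)/def2-SVP in the gas phase.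

Now look once more at C3-C4 and O2-C1: once 51% of the stretch of the path in which the bonds change lies behind, the electronic energy at B3LYP-D3(BJ)/def2-SVP in the gas phase has come to 14.7 kcal/mol above the complex of the two partners; C3-C4 measures 1.98 Å (bond order 0.54), O2-C1 measures 2.06 Å (0.41).

At 51% of that stretch the path is not yet at its end: the energy there lies 53.3 kcal/mol above the minimum at the product end of the path. The step carries a reaction energy of -38.6 kcal/mol between the minima at the two ends of the path, in electronic energy at B3LYP-D3(BJ)/def2-SVP in the gas phase.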